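Take nothing from a name yet; take the drawing. In `C=[N+]([CH2-])C` the nitrogen carries a methyl group and two methylene ends, and the formal charges stand in plain sight: plus on the nitrogen, minus on one of those carbons. In `C#Cc1ccc(F)cc1` a triple bond has a hydrogen at one end and, at the other, a phenyl ring bearing fluorine at the para position. With labels on the reacting atoms, the step is `C[N+:4](=[CH2:7])[CH2-:5].Fc1ccc([C:1]#[CH:3])cc1>>C[N:4]1[CH2:7][CH:3]=[C:1](c2ccc(F)cc2)[CH2:5]1`. So N4 holds the methyl group, C7 is the methylene end drawn double to N4, and C5 is the methylene end with the minus charge. C3 is the alkyne carbon with the hydrogen, and C1 is the alkyne carbon with the ring.

The step drawn here, read from left to right, is a 1,3-dipolar cycloaddition of an azomethine ylide to an alkyne.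

Two bonds form, C7-C3 and C5-C1. The product `C[N:4]1[CH2:7][CH:3]=[C:1](c2ccc(F)cc2)[CH2:5]1` holds a five-membered ring, with N4 still bearing its methyl group. C7-N4 drops to a single bond. C3-C1 is drawn triple on the left of the arrow and double on the right.

That is all a drawing can give: it holds no energy and no bond order. Two conventions come in here. The level here is B3LYP-D3(BJ)/def2-SVP in the gas phase and the kind of energy electronic energy, save where another is named; a barrier is measured from the complex of the two partners. The bond orders are of Wiberg's kind, in the IAO basis and the charges are IAO charges. Along the path the bonds change in one stage.

Where on the way does the transition state lie? The transition state lies at 21% of the stretch of the path in which the bonds change. How far have the bond changes come at that point? Judged by how far the bond changes have come at the transition state, 16% on average (under 40% early, over 60% late), the transition state is early; the per cent of the stretch says where it lies on the way, which is another measure. How high is that transition state? In the calculation the climb comes out as a 2.0 kcal/mol barrier above the complex of the two partners, in electronic energy at B3LYP-D3(BJ)/def2-SVP in the gas phase. Beside it stands a 3.7 kcal/mol barrier above the complex of the two partners, in electronic energy at ωB97M-V/def2-TZVP//B3LYP-D3(BJ)/def2-SVP in the gas phase.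

Now look at the atoms themselves, C7 and C3, C5 and C1. How far apart do they stand at the next point on the path? Once 24% of the stretch of the path in which the bonds change lies behind, the electronic energy at B3LYP-D3(BJ)/def2-SVP in the gas phase has come to 1.9 kcal/mol above the complex of the two partners; C7-C3 measures 2.41 Å (bond order 0.25), C5-C1 measures 2.60 Å (0.17).

The atoms to watch stay the same four. What do C7-C3 and C5-C1 show towards the close of the stretch? Once 99% of that stretch lies behind, the energy has come to -65.1 kcal/mol; C7-C3 measures 1.55 Å (bond order 0.99), C5-C1 measures 1.58 Å (0.94).

One more check: the point at 99% of that stretch is not the path's end: its energy stands 15.7 kcal/mol above the minimum at the product end of the path. The calculation gives a reaction energy between the minima at the two ends of the path, in electronic energy at B3LYP-D3(BJ)/def2-SVP in the gas phase that comes to -80.8 kcal/mol.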